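How does a methyl radical add to this ring, and what does the step cost?

Read the bonds off the reaction as drawn, `c1c(Oc2ccc(cc2)OCC(=O)Cn2ncc3c2cc[c:6](NC(C)=O)[cH:7]3)cccc1.[CH3:8]>>n1(CC(=O)COc2ccc(Oc3ccccc3)cc2)ncc2[C@@H:7]([C:6](C=Cc12)NC(C)=O)[CH3:8]`: C7-C8 forms, and no bond breaks. C6-C7 drops to a single bond.

As drawn, the step is an addition of a small carbon radical to a carbon of a six-membered aromatic ring.

Now look at the neighbours of the reacting atoms. C6 carries the nitrogen of an acetamide group, and C7 carries a hydrogen and sits next to a carbon shared by both rings. A five-membered ring with two adjacent nitrogen atoms is fused to the six-membered ring. One of those nitrogen atoms bears a chain with a ketone and an aryl ether. In the product, C7 holds both that hydrogen and the methyl group, and the unpaired electron is drawn on C6.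

That leaves three questions. How close do C7 and C8 stand at the transition state? How far has C6-C7 stretched there? And how high is the barrier?

The optimised saddle point has C7-C8 measuring 2.27 Å at the saddle point, beside C6-C7 at 1.41 Å at the saddle point. For comparison, the ring bond shows C6-C7 of length 1.38 Å at the reactant end and a C6-C7 distance of 1.52 Å at the product end. The new bond has C7-C8 measuring 1.54 Å at the path's product end.

Now for the energies: barriers start from the separate molecules, as gas-phase free energy (298 K and 1 atm, low modes after Grimme). The neural network potential OrbMol v2 supplied the energies and coordinates. The calculation returns an 18.6 kcal/mol barrier for this addition. As for where the step finishes, the two sides are separated by a reaction energy of -10.4 kcal/mol, between the separate, relaxed molecules of both sides. The barrier comes from a single initial conformer. The potential stands in for ωB97M-V with def2-TZVPD. A shift fitted to DFT on steps of this kind raised the energy of the separated reactants by four tenths of a kcal/mol.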